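The drawing sets three reactants beside three products: `s1c([C@H]2[C@H]([OH:7])[C@H](F)[C@@H](CO)O2)nc(c1)C(=O)N.C(C)(C)[C:4](=O)[n+:8]1ccc(cc1)N1CCCC1.[O-:9]C(C)=O>>NC(c1csc([C@H]2[C@H]([O:7][C:4](=O)C(C)C)[C@H](F)[C@@H](CO)O2)n1)=O.[OH:9]C(C)=O.[n:8]1ccc(N2CCCC2)cc1`. The substrate is a five-membered ring with one ring oxygen. It carries a fluorine, a hydroxymethyl group, a thiazole ring and the hydroxyl group made of O7 and H7. In the isobutyryl pyrrolidinopyridinium, C4 is the carbonyl carbon, bonded to N8, the positively charged ring nitrogen. The acetate bears its negative charge on O9. On the product side, O7 is bonded to C4, the former H7 is bonded to O9, and N8 is a neutral ring nitrogen. So O7-C4 and H7-O9 form, and C4-N8 and O7-H7 break.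

The drawing shows an acyl transfer from an acyl pyridinium ion to an alcohol, with a carboxylate taking the proton.

The forecaster saw the drawings, the bonds that change, the method and the questions, but no number.

How high should the barrier be? The forecaster pictured the reactants as a tightly bound ion pair. The forecaster reasoned that this pair would have to reorganise, so the barrier should be real. The forecaster thought the acetate would have to pull the proton while remaining close to the cation. The forecaster argued that the branched isopropyl group would hinder the approach of O7 to C4. The forecaster judged that the fluorine and the electron-poor sugar ring would reduce the nucleophilicity of O7 and make its proton more acidic. The forecaster expected the pyrrolidino group to strengthen the bond between C4 and N8 somewhat and to temper the electrophilicity of the acyl group. The forecaster concluded with one figure for the barrier.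

What should the two bonds at C4 look like at the saddle point? The forecaster reasoned that the pull on the proton would turn O7 into a strong nucleophile. The forecaster expected C4-N8 to be stretched and O7-C4 to be somewhat longer than a normal single bond. The forecaster expected the two partial bonds to be similar, with the forming bond slightly the longer because the leaving group would not have fully departed.

The source of energies and structures is a neural network potential named OrbMol v2. The potential was built to copy ωB97M-V with def2-TZVPD. Every electronic energy holds a correction from a small network taught on like steps at the potential's target DFT level.

The zero is the minimum on the reactant side, in gas-phase electronic energy; in that minimum the molecules form a single complex.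

What is the energy balance of the step? The calculation arrives at an energy of reaction of -8.5 kcal/mol between the path's two minima, the products lying together as one complex.

How high does the barrier lie? The step has an activation barrier of 9.9 kcal/mol. The blind guess of 11.0 kcal/mol for the barrier lies 1.1 kcal/mol over the calculated value. One arrangement and conformer of the partners was followed, and a lower one is not ruled out.

Where does the proton stand at the saddle point? GFN2-xTB gave the Wiberg bond orders. The computed structure has a bond order of 0.35 for O7-H7 at the saddle and a bond order of 0.47 for H7-O9. Its geometry shows an O7-H7 separation of 1.24 Å at the saddle, set beside O7-H7 measuring 0.99 Å at the path's reactant end. For the bond to O9, the transition state has an H7-O9 distance of 1.18 Å in the transition structure, and the product has an H7-O9 distance of 0.98 Å at the product end of the path.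

What of the new bond at C4? The product has O7-C4 at 1.36 Å in the path's last minimum. The saddle point shows a bond order of 0.38 for O7-C4 in the transition state, with O7-C4 at 1.86 Å in the transition state. The guess of 1.78 Å for O7-C4 is 0.08 Å shorter than the calculated value.

And the bond to the ring nitrogen? Its saddle point carries a bond order of 0.78 for C4-N8. The reactant has C4-N8 measuring 1.48 Å at the reactant end of the path, and the optimised transition state has a C4-N8 distance of 1.55 Å in the transition structure. The forecast of 1.68 Å for C4-N8 is 0.13 Å longer than the calculated value. Electronic energies contain no zero-point energy, while a hydrogen moves in this step. The drawing leaves out a hydrogen bond from a hydroxyl hydrogen that stays on its atom to an oxygen (two bonds from O9), present at all three points. At the end of this path the pyridine has left the carbon; a shallow tetrahedral adduct on the way is not ruled out at the reference level.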